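`[BH3-:5][NH3+:9].C[C:3](C)=[N:4]c1c(F)c(F)c(F)c(F)c1F>>[BH2:5][NH2:9].C[CH:3](C)[NH:4]c1c(F)c(F)c(F)c(F)c1F`

`[BH3-:5][NH3+:9].C[C:3](C)=[N:4]c1ccc(C#N)cc1>>[BH2:5][NH2:9].C[CH:3](C)[NH:4]c1ccc(C#N)cc1`

As drawn, from left to right, either reaction is a transfer of two hydrogens from an amine borane to an imine.

In both reactions the source of the two hydrogens is the same amine borane, in which B5 and N9 are joined and each carries three hydrogens; H5 is one of those on B5, and H9 is one of those on N9. As drawn, B5 bears the formal negative charge and N9 the formal positive charge. The imine is built alike in both reactions up to its ring: C3 bears two methyl groups and is double-bonded to N4, and N4 bears an aryl ring. In the pentafluorophenyl member and the 4-cyanophenyl member alike, two bonds form and two break: H9-N4 and H5-C3 form, and H9-N9 and B5-H5 break. C3-N4 drops to a single bond. The group that is changed is the aryl ring, which sits directly on N4, an atom that takes up a new bond, and is separated from C3 by N4. In the pentafluorophenyl member, fluorine stands on all five ring carbons that are not bonded to N4. In the 4-cyanophenyl member, a cyano group stands on the ring carbon opposite the one bonded to N4, and the other four ring carbons carry hydrogen. One product of each reaction has B5 and N9 still joined, each with two hydrogens and neither with a formal charge. The other product is a secondary amine: C3 now bears the former H5, and N4 bears the former H9 and the aryl ring of its member.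

Both members' barriers are counted from the separated molecules; one set of geometries, from B3LYP-D3(BJ)/def2-SVP, serves both kinds of energy, and the harmonic frequencies come from there too; every barrier below is computed at B3LYP-D3(BJ)/def2-SVP in the gas phase; which barrier is the lower is said only for gaps over 1.0 kcal/mol; the free energies are for 298.15 K, each molecule taken as an ideal gas at 1 atm; the free energy, unlike the electronic energy, counts that two separate molecules give up free motion to reach one saddle point.

The barriers in electronic energy are 2.4 kcal/mol for the pentafluorophenyl member and 6.2 kcal/mol for the 4-cyanophenyl member; the pentafluorophenyl member's is the lower by 3.8 kcal/mol.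

In free energy one finds a barrier of 13.9 kcal/mol for the pentafluorophenyl member and of 17.6 kcal/mol for the 4-cyanophenyl member; between the two lies a gap of 3.7 kcal/mol, the pentafluorophenyl member being the lower.

Between electronic energy and free energy the two barriers move by +11.5 kcal/mol (the pentafluorophenyl member) and +11.4 kcal/mol (the 4-cyanophenyl member); with its sign, as the 4-cyanophenyl member's barrier less the pentafluorophenyl member's, the gap reads +3.8 kcal/mol and then +3.7 kcal/mol: a move of 0.1 kcal/mol.

With 78 pairs of 80 reactions of this class counted, barriers move by 10.5 kcal/mol in the median, gaps by 0.6 kcal/mol, each taken without its sign; in eight of ten pairs the gap moves by 1.1 kcal/mol at most; the order that is called in electronic energy, in 46 pairs, stands in free energy in 34, is turned round in none and is too close to call in 12; this pair is one of those counted.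

If a further pair of this class is in question, carry the gap over from electronic energy to free energy unchanged and allow 1.1 kcal/mol, which covers eight cases of ten; against a gap's 0.6 kcal/mol, a barrier's own median move is 10.5 kcal/mol: twice as much or more; what is counted is what the change of the kind of energy does to a pair's gap, not the error of the harmonic treatment.

For this pair the gap's move is 0.1 kcal/mol: within the 1.1 kcal/mol that covers eight cases of ten; the pair's order holds: the pentafluorophenyl member has the lower barrier in electronic energy and in free energy.

How often such an estimate holds was counted on some computed cases of the class; for further cases it may hold less often.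

Outside that comparison, on the same geometries, the more reliable ωB97M-V/def2-TZVP gives electronic barriers of 11.2 kcal/mol for the pentafluorophenyl member and 14.7 kcal/mol for the 4-cyanophenyl member.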